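We put the step on the board: `Brc1ccc(/[N:8]=[CH:6]/[CH:1]=[N+:9]=[N-:2])cc1>>Brc1ccc(-[n:8]2[n:2][n:9][cH:1][cH:6]2)cc1`. The forecaster saw these structures and thought of an open chain whose two ends would simply meet, with no bond having to break.

Let us read the drawing slowly. An aryl ring with a bromine para to the nitrogen hangs on N8. N8 is double-bonded to C6, and C6 is joined by a single bond to C1. C1 carries the diazo group, with N9 in the middle and N2 as the terminal nitrogen. The product on the right is a five-membered ring that bears the bromophenyl group on a nitrogen. One bond forms, N8-N2, and none breaks. In the drawing, C6-C1 rises to a double bond, and N8-C6 and C1-N9 each drop to a single bond.

The step drawn here, read from left to right, is a ring closure of an alpha-diazoimine to a 1,2,3-triazole.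

Now we walk the forecaster's road to a barrier. The forecaster reasoned that the imine as drawn would need only one preparation: rotation about the C6-C1 single bond into the arrangement that brings N2 near N8. That rotation was thought to cost some energy relative to the lowest, more extended conformer. The forecaster judged the bromophenyl group a mild spectator whose electronic effect should be small. The forecaster reasoned that the intrinsic barrier of the cyclization should come on top of the rotation cost. The overall electronic barrier from the lowest conformer would then be those two contributions added up.

Next comes the shape of the saddle point. The forecaster argued that a strongly exothermic closure to an aromatic ring should reach its transition state before the new bond is complete. The forecaster reasoned that the diazo nitrogen would have to bend considerably, and that this should keep the geometry from being extremely early. The forecaster expected the forming N8-N2 distance to lie roughly midway between the separation in the rotated reactant and the final bond. The forecaster concluded that the transition state would be central.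

We turn to the calculation now, and we need its terms on the board. The level is M06-2X/def2-TZVP//B3LYP-D3(BJ)/def2-SVP in the gas phase, the energies are given in electronic energy and a barrier is counted from the reactant at its lowest located minimum, unless something else is named. Between the open chain and the ring, the calculation locates a saddle point with a single imaginary frequency of 162i cm-1. Along the path the bonds change in one stage.

We ask about the new bond. The optimised structure has N8-N2 measuring 2.27 Å at the transition state. The forecast of 2.15 Å for N8-N2 came out 0.12 Å too short, which counts as a hit. Once the ring has closed, the calculation arrives at N8-N2 measuring 1.35 Å at the product end of the path.

Now the height of the climb. How much does a continuum medium move it? At B3LYP-D3(BJ)/def2-SVP, in electronic energy, the SMD (solvation model based on density) continuum model of acetonitrile in place of the gas phase moves the barrier, counted from the reactant at its lowest located minimum, by 0.2 kcal/mol: the two values count as about the same. At B3LYP-D3(BJ)/def2-SVP, in electronic energy, the SMD (solvation model based on density) continuum model of toluene in place of the gas phase moves the barrier, counted from the reactant at its lowest located minimum, by 0.3 kcal/mol: the two values count as about the same. Then the methods, one beside the other. On the geometries optimised at B3LYP-D3(BJ)/def2-SVP, the saddle point's and those of the minima on both sides, the barrier in electronic energy above the reactant at its lowest located minimum in the gas phase comes to 7.5 kcal/mol at B3LYP-D3(BJ)/def2-SVP, 8.1 kcal/mol at B3LYP/6-31G(d), 8.8 kcal/mol at B3LYP-D3(BJ)/def2-TZVP, 7.8 kcal/mol at PBE0-D3(BJ)/def2-SVP and 12.1 kcal/mol at M06-2X/def2-TZVP. The blind forecast of 12.0 kcal/mol for the barrier in electronic energy above the reactant at its lowest located minimum at M06-2X/def2-TZVP//B3LYP-D3(BJ)/def2-SVP in the gas phase came out 0.1 kcal/mol too low, which counts as a hit. For the step as a whole we write down a -20.1 kcal/mol reaction energy between the reactant and the product, each at its lowest located minimum, in electronic energy at M06-2X/def2-TZVP//B3LYP-D3(BJ)/def2-SVP in the gas phase.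

Back to the atoms on the board. By bond order is meant the Wiberg bond order in the IAO basis, by charge the IAO charge, at B3LYP-D3(BJ)/def2-SVP. The transition state carries an N8-N2 bond order of 0.31 at the transition state, beside a C6-C1 bond order of 1.25. Along the imine and diazo parts of the chain we read an N8-C6 bond order of 1.64 and an N9-N2 bond order of 2.23. The two atoms of the new bond carry charges as well. The path opens with N8 with a charge of -0.30 e at the reactant end of the path and N2 with a charge of -0.06 e. At the saddle point the same atoms show N8 with a charge of -0.26 e at the transition state and N2 with a charge of -0.03 e. N8-N2 has covered 21% of the way to its product bond order. The blind forecast that the transition state would be central does not hold: the transition state is early.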